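A: Start at the reactant end, with every bond still as drawn. The molecule is `[H]/N=[C:7](/C)[CH2:8]/[CH:4]=[NH+:9]\[CH-:6]N`. C7 is the imine carbon; it carries a methyl group and the methylene C8. C8 is joined to C4, C4 is doubly bonded to the positively charged N9, and N9 holds the carbanionic C6, which bears an amino group.

B: And the product?

A: It is `[H]/N=[C:7](/C)[CH:6](N)[NH:9][CH:4]=[CH2:8]`. The imine carbon now sits on C6, and C8 has become the free end of a vinyl group on N9. The whole change is `[H]/N=[C:7](/C)[CH2:8]/[CH:4]=[NH+:9]\[CH-:6]N>>[H]/N=[C:7](/C)[CH:6](N)[NH:9][CH:4]=[CH2:8]`.

B: Then let me read off the bonds. C6-C7 forms. C7-C8 breaks. The imine carbon leaves one carbon neighbour and takes up another, while the chain C8, C4, N9, C6 stays connected throughout.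

A: Yes. In the drawing C4-C8 rises to a double bond, C4-N9 drops to a single bond, and C6-N9 appears as a single bond on both sides, so I give it no word.

B: What is open, then? Where on the path does the transition state lie, how high is it, and which of the two bonds at C7 changes ahead of the other?

A: Those three. We need conventions before any value: the level is B3LYP-D3(BJ)/def2-SVP in the gas phase and the energies are given in electronic energy, unless something else is named; a barrier is counted from the minimum at the reactant end of the path. Also, the charges are IAO charges and the bond orders are of Wiberg's kind, in the IAO basis.

B: Good. Take a point near the start of the stretch and look at the two distances from C7, one to C6 and one to C8.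

A: The calculation finds that at 3% of the stretch of the path in which the bonds change the electronic energy at B3LYP-D3(BJ)/def2-SVP in the gas phase is 13.6 kcal/mol above the minimum at the reactant end of the path, with C6-C7 at 2.45 Å (bond order 0.10), C7-C8 at 1.57 Å (0.94).

B: Now the top of the path. Where is it?

A: By the computed path, the transition state comes at 36% of the stretch of the path in which the bonds change.

B: And its height?

A: The saddle point stands for a 19.9 kcal/mol barrier in electronic energy above the minimum at the reactant end of the path at B3LYP-D3(BJ)/def2-SVP in the gas phase. A single-point energy on the same geometry yields a 19.2 kcal/mol barrier in electronic energy above the minimum at the reactant end of the path at ωB97M-V/def2-TZVP//B3LYP-D3(BJ)/def2-SVP in the gas phase.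

B: Past the top I want the same two distances again, at a point on the product side, with the energy that goes with them.

A: There, at 76% of the stretch of the path in which the bonds change the electronic energy at B3LYP-D3(BJ)/def2-SVP in the gas phase is 7.0 kcal/mol above the minimum at the reactant end of the path, with C6-C7 at 1.63 Å (bond order 0.87), C7-C8 at 2.08 Å (0.27).

B: That leaves the question of sequence for the two bonds at C7. Does the path settle it?

A: It does: along the path C6-C7 changes before C7-C8.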